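Trust nothing yet but the drawing. At the reactant end of the path stands `COC(=O)Oc1ccc([N:8]2[CH2:3][C:1]2(C#N)C#N)cc1`. This molecule holds a three-membered ring with one nitrogen and two carbons. Its atoms are N8, C3 and C1. C3 is a plain methylene carbon. C1 bears two cyano groups and no hydrogen. N8 bears a benzene ring, and at the opposite corner of that ring an oxygen links it to a methyl carbonate group.

Now the whole change as drawn: `COC(=O)Oc1ccc([N:8]2[CH2:3][C:1]2(C#N)C#N)cc1>>COC(=O)Oc1ccc([N+:8](=[CH2:3])[C-:1](C#N)C#N)cc1`. The step drawn here, read from left to right, is a ring opening of an aziridine to an azomethine ylide.

Read the right-hand side atom by atom. C1 and C3 are no longer joined, so C1-C3 breaks. N8-C3 rises to a double bond. N8 now carries a formal positive charge, and C1 a formal negative one. The cyano groups, the benzene ring and the carbonate stay as drawn on both sides. That much is bookkeeping. What the energy does and where the atoms stand along the path are open. A sceptic wants the terms fixed first. What follows is electronic energy at B3LYP-D3(BJ)/def2-SVP in the gas phase wherever nothing else is named, with each barrier counted from the minimum at the reactant end of the path. By bond order is meant the Wiberg bond order in the IAO basis.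

Start with the bond that must go. How long is C1-C3 at a point taken on the way up, and what order does it keep? 26% into the stretch of the path in which the bonds change, the electronic energy at B3LYP-D3(BJ)/def2-SVP in the gas phase stands at 15.8 kcal/mol above the minimum at the reactant end of the path; C1-C3 is 1.75 Å long (bond order 0.78).

Stay with C1-C3. Where along the stretch is it half changed? C1-C3 is half changed at 58% of the stretch of the path in which the bonds change.

And the saddle point itself: where does the transition state lie? The transition state comes at 63% of that stretch. Does that place it nearer one end of the path, or between them? Judged by how far the bond changes have come, the transition state is central. How high is it? The calculation gives a 24.3 kcal/mol barrier in electronic energy above the minimum at the reactant end of the path at B3LYP-D3(BJ)/def2-SVP in the gas phase. Beside it stands a 32.4 kcal/mol barrier in electronic energy above the minimum at the reactant end of the path at ωB97M-V/def2-TZVP//B3LYP-D3(BJ)/def2-SVP in the gas phase. The path has a single stage.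

Now test the far side. What is left of C1-C3 past the transition state? 98% into the stretch of the path in which the bonds change, the electronic energy at B3LYP-D3(BJ)/def2-SVP in the gas phase stands at 19.9 kcal/mol above the minimum at the reactant end of the path; C1-C3 is 2.19 Å long (bond order 0.27). At 98% of that stretch the path is not yet at its end: the energy there lies 21.7 kcal/mol above the minimum at the product end of the path. The step as a whole has a reaction energy in electronic energy between the minima at the two ends of the path at B3LYP-D3(BJ)/def2-SVP in the gas phase that comes to -1.8 kcal/mol. On the same geometries the more reliable ωB97M-V/def2-TZVP gives this step a reaction energy of +6.6 kcal/mol. In electronic energy the step is therefore uphill, not downhill.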